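`[CH:4]#[N+:6][O-:2].COC[C:8](C(=O)OC)=[CH2:5]`

Both reactions join a three-atom unit, C4, N6 and O2, to the alkene `[CH2:5]=[C:8](COC)C(=O)OC`, whose carbon C8 carries an ester group and a methoxymethyl group and whose other carbon C5 is a bare methylene end. In `[CH:4]#[N+:6][O-:2]` C4 bears hydrogen; in `[O-:2][N+:6]#[C:4]Cl` it bears chlorine. That one group is the whole difference, and it stands directly on an atom that gains a bond: C4-C8 forms, O2-C5 forms, and a five-membered ring closes.

From these structures the forecaster reasoned that the ester group would make the alkene electron-poor and that the filled orbital of the dipole would donate into its empty orbital. The forecaster reasoned that chlorine would draw electron density away from the dipole and weaken this interaction. The forecaster judged that help from the reverse interaction would fall short of compensating. The forecaster also pictured chlorine sitting close to the groups on C8 as the carbon-carbon bond formed, which would raise the cost of bending the dipole. Hydrogen should carry no such penalty. The forecaster concluded that the hydrogen member would have the lower barrier, and that the identical new bonds and the shared alkene would limit the gap.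

Unless something else is named, an energy here is an electronic energy at ωB97M-V/def2-TZVP on geometries from B3LYP-D3(BJ)/def2-SVP in the gas phase, and a barrier is counted from the separated molecules. The blind forecast that the hydrogen member would have the lower barrier does not hold: the barrier in electronic energy above the separated molecules at ωB97M-V/def2-TZVP//B3LYP-D3(BJ)/def2-SVP in the gas phase for the hydrogen member, 14.4 kcal/mol, is higher than that for the chloro member, 8.9 kcal/mol. As for the size of the difference, the blind forecast of 2.0 kcal/mol for the gap by which the hydrogen member would lie below the other, both barriers taken in electronic energy above the separated molecules at ωB97M-V/def2-TZVP//B3LYP-D3(BJ)/def2-SVP in the gas phase, came out 7.5 kcal/mol too large. Read from the hydrogen member to the chloro member, the barrier in electronic energy above the separated molecules at ωB97M-V/def2-TZVP//B3LYP-D3(BJ)/def2-SVP in the gas phase of the chloro member lies 5.5 kcal/mol below that of the hydrogen member. A second pair of barriers comes from the geometry optimisations themselves, where the barrier in electronic energy above the separated molecules at B3LYP-D3(BJ)/def2-SVP in the gas phase for the chloro member, 3.9 kcal/mol, is lower than that for the hydrogen member, 10.4 kcal/mol.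

What differs at the transition state? The group stands on C4, and the bond to ask about next is C4-C8. C4-C8 at the transition state of the hydrogen member, 2.23 Å, is shorter than that bond at the transition state of the chloro member, 2.33 Å. Distance is one measure and bond order another: bond orders are Wiberg bond orders in the IAO basis, at B3LYP-D3(BJ)/def2-SVP. On that scale, the share of its change in bond order that C4-C8 has made at the transition state of the hydrogen member, 29%, is larger than that at the transition state of the chloro member, 22%. Oxygen O2 lies two bonds away from C4 through N6, and O2-C5 forms at the methylene end. O2-C5 at the transition state of the chloro member, 2.28 Å, is longer than that bond at the transition state of the hydrogen member, 2.24 Å, and the share of its change in bond order that O2-C5 has made at the transition state of the hydrogen member, 29%, and that at the transition state of the chloro member, 25%, are about the same. Within each member the two forming bonds can be set against each other: at the transition state of the hydrogen member, O2-C5 and C4-C8 are about equally far along, and at the transition state of the chloro member, O2-C5 and C4-C8 are about equally far along. For the position of the saddle point on the path, the transition state is early in both members.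

Each step ends in a ring carrying the varied group on C4, `COC[C@:8]1(C(=O)OC)[CH:4]=[N:6][O:2][CH2:5]1` for hydrogen and `COC[C@:8]1(C(=O)OC)[CH2:5][O:2][N:6]=[C:4]1Cl` for chloro. Between those ends and the starting molecules, the reaction energy in electronic energy between the separate, relaxed molecules of the two sides at ωB97M-V/def2-TZVP//B3LYP-D3(BJ)/def2-SVP in the gas phase for the chloro member, -57.4 kcal/mol, is lower than that for the hydrogen member, -46.3 kcal/mol. Does the C4-C8 distance at the transition state go along with the barrier here? In this pair the lower barrier in electronic energy above the separated molecules at ωB97M-V/def2-TZVP//B3LYP-D3(BJ)/def2-SVP in the gas phase goes with the longer C4-C8 distance at the transition state.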